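Which bonds have to be made and broken when `C[C:8]1=[C:11](c2cccnc2)[CH2:7][CH:5]=[CH:4][CH2:3]1>>C[c:8]1[c:11](-c2cccnc2)[cH:7][cH:5][cH:4][cH:3]1.[H][H]` is read from left to right? As drawn, from left to right, this step is a loss of dihydrogen from a cyclohexa-1,4-diene to an arene. H7-H3 has to form, while H7-C7 and C3-H3 have to break. The reactant is built on a ring of six carbons, joined in the sequence C3, C8, C11, C7, C5, C4. C7 and C3 are the methylene carbons of that ring: H7 and a second hydrogen sit on C7, H3 and a second hydrogen on C3. C7 is bonded to C11 and C5, and C3 to C8 and C4, so two ring carbons separate H7 and H3 along either side of the ring. C8 carries a methyl group. C11 carries a pyridine ring, bound through a carbon two bonds from its nitrogen. C7-C11, C7-C5, C8-C3 and C3-C4 are drawn single in the diene, C11-C8 and C4-C5 double, and each of them is drawn as an arene bond in the larger product. C7 and C3 each bear one hydrogen there, and H7 and H3 make up the dihydrogen.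

Every structure stays as optimised in the gas phase; a solvent model changes the energy alone; every barrier is taken from the reactant at its lowest located minimum; the level is B3LYP-D3(BJ)/def2-SVP throughout, and the kind of energy is electronic. This step has a barrier of 45.2 kcal/mol in the gas phase and one of 45.0 kcal/mol in a conductor-like polarizable continuum model of toluene; that makes a shift of -0.2 kcal/mol. Looking at all 117 counted steps of this class, the shift of the barrier has -0.2 kcal/mol as its median and -0.3 kcal/mol to -0.1 kcal/mol as the span of eight in ten; this step is one of the counted; it lies within that span. Where a further step of this class comes in, take 0.2 kcal/mol off its barrier in the gas phase to estimate the one in the conductor-like model of toluene, the margin being 0.1 kcal/mol, the farthest that the span runs from its median; the margin tells how well the one medium's barrier can stand in for the other's, nothing on the continuum model's accuracy. For the step at hand, 45.2 kcal/mol less 0.2 kcal/mol gives 45.0 kcal/mol, the very value computed in the conductor-like model of toluene, to the tenth; without the 0.2 kcal/mol of the rule the gap is 0.2 kcal/mol.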